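`C[C:9](C)=[S+:7][O-:1].FC(F)(F)c1ccc([C:3]#[CH:4])cc1>>C[C:9]1(C)[S:7][O:1][C:3](c2ccc(C(F)(F)F)cc2)=[CH:4]1`

`C[C:9](C)=[S+:7][O-:1].FC(F)[C:3]#[CH:4]>>C[C:9]1(C)[S:7][O:1][C:3](C(F)F)=[CH:4]1`

One class holds both reactions shown: taken from left to right as drawn, either one is a 1,3-dipolar cycloaddition of a sulfine (a thiocarbonyl oxide) to an alkyne.

Same in both the 4-(trifluoromethyl)phenyl member and the difluoromethyl member: the left-hand side pairs one sulfine with a terminal alkyne. In the sulfine, C9 carries two methyl groups and is double-bonded to S7, and S7 is bonded to O1, with a formal plus on S7 and a formal minus on O1. The alkyne has a C3-C4 triple bond, with a hydrogen on C4. The right-hand side is one neutral molecule in each case, built around a ring of five atoms: C9, S7, O1, C3, C4, in that order, closing back onto C9. New on the right are C9-C4 and O1-C3: two bonds form, and the formal charges are gone. Nothing between the labelled atoms is lost outright. C9-S7 drops to a single bond, and C4-C3 goes from triple to double, which gives the ring its double bond.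

The one change is the group on C3. In the 4-(trifluoromethyl)phenyl member, C3 carries a phenyl ring, bonded through one ring carbon, with the trifluoromethyl group at the para position, further off from the atoms whose bonds change. In the difluoromethyl member, the difluoromethyl carbon is bonded straight to C3. On the left, C3 is the inner alkyne carbon; on the right, it is the ring carbon bonded to O1 and double-bonded to C4. On both sides, then, the changed group sits on an atom whose bonds change.

Which member has the lower, that is the more negative, reaction energy is said only for differences above 1.0 kcal/mol; right-hand side less left-hand side, taken between the separate, relaxed molecules of the two sides: that is either member's reaction energy; the reaction energies compared are electronic ones, from the single level B3LYP-D3(BJ)/def2-SVP; structures are not part of the comparison: reactants and products are the gas-phase ones in both media.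

Taken in the gas phase, the reaction energy is -60.1 kcal/mol in the 4-(trifluoromethyl)phenyl member's case and -63.0 kcal/mol in the difluoromethyl member's; the difference comes to 2.9 kcal/mol, and the lower value belongs to the difluoromethyl member.

The 4-(trifluoromethyl)phenyl member has a reaction energy of -55.2 kcal/mol in a conductor-like polarizable continuum model of acetonitrile, the difluoromethyl member one of -57.7 kcal/mol: the difluoromethyl member is lower in reaction energy by 2.5 kcal/mol.

The difference, the difluoromethyl member's reaction energy less the 4-(trifluoromethyl)phenyl member's, is what a formal exchange would cost or give: the difluoromethyl member's reaction forwards together with the 4-(trifluoromethyl)phenyl member's backwards.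

The 4-(trifluoromethyl)phenyl member's reaction energy shifts by +4.9 kcal/mol between the gas phase and the conductor-like model of acetonitrile; the difluoromethyl member's shifts by +5.3 kcal/mol; the difference between the two changes by 0.4 kcal/mol, from -2.9 kcal/mol to -2.5 kcal/mol.

Within the class (566 counted pairs from 461 reactions), a pair's difference changes by a median of 0.5 kcal/mol, against 4.7 kcal/mol for a reaction energy alone, both as sizes; in eight pairs out of ten the change is 1.0 kcal/mol or less; a lower member is named in the gas phase in 435 pairs; in the conductor-like model of acetonitrile that member stays lower in 411, gives way in 1, and the call is too close in 23; that count includes this pair.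

Looking ahead to the next pair of this class, estimate the difference in the conductor-like model of acetonitrile by the one in the gas phase; eight times out of ten the two lie within 1.0 kcal/mol; the lower member stays the lower in 411 of 435 pairs that can be ranked; for a single reaction energy the median shift is 4.7 kcal/mol, two times the difference's 0.5 kcal/mol or more; the 1.0 kcal/mol reflects how the differences scatter, not how accurate the continuum model is.

Held against that rule, this pair's difference changes by 0.4 kcal/mol, within the rule's 1.0 kcal/mol; in the gas phase as in the conductor-like model of acetonitrile, the lower reaction energy belongs to the difluoromethyl member.

How often such an estimate holds was counted on some computed cases of the class; for further cases it may hold less often.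

Oxidised sulfur needs a larger basis than def2-SVP. On the same geometries the more reliable ωB97M-V/def2-TZVP gives gas-phase reaction energies of -48.8 kcal/mol for the 4-(trifluoromethyl)phenyl member and -51.5 kcal/mol for the difluoromethyl member.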